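Let us start with what is on the board, `O=[C:4]1[CH2:6][CH:9]=[C:8](c2ccoc2)[CH2:5][O:3]1`. We count a ring of six atoms. C4 carries the carbonyl oxygen and is bonded to the ring oxygen O3, so the ring contains an ester group. C8 and C9 share the ring's carbon-carbon double bond. C6 is a methylene between C4 and C9, and C5 is a second methylene between C8 and O3. C8 also carries the furan ring, joined through one of that ring's carbons.

On the right of the arrow we write carbon dioxide, `O=[C:4]=[O:3]`, and the diene, `[CH2:6]=[CH:9][C:8](=[CH2:5])c1ccoc1`. To get there, two bonds break: C6-C4 and C5-O3. C6-C9, C8-C5 and O3-C4 each rise to a double bond, and C9-C8 drops to a single bond. As drawn, from left to right, this step is a retro-hetero-Diels-Alder loss of carbon dioxide from a 3,6-dihydro-2-pyranone to a diene.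

Two questions are open for us. How high is the saddle point of this step at each level we have, and what reaction energy comes with it? We have one set of structures to work with: the saddle point and the minima on both sides were optimised at B3LYP-D3(BJ)/def2-SVP, and every other level here is a single point on those geometries. Energies are given in electronic energy at B3LYP-D3(BJ)/def2-SVP in the gas phase, unless something else is named, and a barrier is counted from the reactant at its lowest located minimum.

We begin with the level of the geometry, where the calculation gives a barrier of 42.4 kcal/mol in electronic energy above the reactant at its lowest located minimum at B3LYP-D3(BJ)/def2-SVP in the gas phase. The step as a whole comes with a reaction energy of 4.3 kcal/mol in electronic energy between the separate, relaxed molecules of the two sides at B3LYP-D3(BJ)/def2-SVP in the gas phase.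

Now we go on, one level at a time, and write each beneath that first line. For the saddle point we write down a barrier of 47.8 kcal/mol in electronic energy above the reactant at its lowest located minimum at M06-2X/6-311+G(d,p)//B3LYP-D3(BJ)/def2-SVP in the gas phase. For the step as a whole we write a reaction energy of 3.0 kcal/mol in electronic energy between the separate, relaxed molecules of the two sides at M06-2X/6-311+G(d,p)//B3LYP-D3(BJ)/def2-SVP in the gas phase. Going from B3LYP-D3(BJ)/def2-SVP to M06-2X/6-311+G(d,p)//B3LYP-D3(BJ)/def2-SVP, in electronic energy in the gas phase, raises the barrier, counted from the reactant at its lowest located minimum, by 5.4 kcal/mol.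

That leaves one level on our list. Here the saddle point comes out with a barrier of 45.1 kcal/mol in electronic energy above the reactant at its lowest located minimum at PBE0-D3(BJ)/def2-TZVP//B3LYP-D3(BJ)/def2-SVP in the gas phase. Beside it on the board goes a reaction energy of 6.6 kcal/mol in electronic energy between the separate, relaxed molecules of the two sides at PBE0-D3(BJ)/def2-TZVP//B3LYP-D3(BJ)/def2-SVP in the gas phase. Going from B3LYP-D3(BJ)/def2-SVP to PBE0-D3(BJ)/def2-TZVP//B3LYP-D3(BJ)/def2-SVP, in electronic energy in the gas phase, raises the barrier, counted from the reactant at its lowest located minimum, by 2.7 kcal/mol.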